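Every path here starts from the same two molecules: the diene `Cl[C:6]1=[CH:7]C[CH:9]=[CH:5]1` and the imine `C/[N:2]=[CH:4]/c1cc(F)cc(F)c1`. In the diene, C6 carries the chlorine and is double-bonded to C7, C5 is double-bonded to C9, and a methylene carbon links C7 and C9. In the imine, N2 carries a methyl group and C4 carries a phenyl ring with two fluorines. Drawn out for one path, the reaction reads `Cl[C:6]1=[CH:7]C[CH:9]=[CH:5]1.C/[N:2]=[CH:4]/c1cc(F)cc(F)c1>>C[N:2]1[C@H:9]2C[C@H:7]([C:6](Cl)=[CH:5]2)[C@H:4]1c1cc(F)cc(F)c1`.

The two ends of the diene, C7 and C9, take up the two ends of the imine, C4 and N2. Two bonds form, and the atoms can pair in two ways. On the exo meta and endo meta paths, C7-C4 and C9-N2 form. On the endo para and exo para paths, C9-C4 and C7-N2 form. Put another way, C7, the neighbour of the chlorine-bearing C6, takes C4 on the meta paths and N2 on the para paths. Each pairing comes in an exo and an endo form, which gives four paths.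

The rest of the bond changes can be read off the drawings of all four products. C6-C5 rises to a double bond. C7-C6 drops to a single bond, C5-C9 drops to a single bond, and C4-N2 drops to a single bond. At each transition state the reacting atoms form a ring of six atoms: C7, C6, C5, C9, N2 and C4.

That leaves three open questions. How far have the new bonds come at each transition state? How high is each barrier? And what goes along with the barrier?

Start with the exo meta path. For how far a bond has come, the bond orders are of Wiberg's kind, in the IAO basis, at B3LYP-D3(BJ)/def2-SVP. The optimised structure has 2.19 Å for C7-C4 and 2.00 Å for C9-N2 at the transition state of the exo meta path, and on average the two forming bonds stand at 45% of their change in bond order. This transition state shows a synchronicity of 0.93 at the transition state of the exo meta path.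

Next is the endo meta path. Its optimised structure has 2.35 Å for C7-C4 and 1.89 Å for C9-N2 at the transition state of the endo meta path, and on average the two forming bonds stand at 45% of their change in bond order. This transition state has a synchronicity of 0.78 at the transition state of the endo meta path, and C9-N2 is further along than C7-C4 at the transition state of the endo meta path.

Now the other pairing. The endo para structure has 2.27 Å for C9-C4 and 1.96 Å for C7-N2 at the transition state of the endo para path, and on average the two forming bonds stand at 45% of their change in bond order. It comes with a synchronicity of 0.86 at the transition state of the endo para path. The exo para structure has 2.24 Å for C9-C4 and 1.98 Å for C7-N2 at the transition state of the exo para path, and on average the two forming bonds stand at 44% of their change in bond order. It comes with a synchronicity of 0.89 at the transition state of the exo para path. As for the position along the path, the transition state is central in all four paths.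

Now the energies. Unless something else is named, an energy here is an electronic energy at ωB97M-V/def2-TZVP on geometries from B3LYP-D3(BJ)/def2-SVP in the gas phase and a barrier is counted from the separated molecules. For the four paths, in rising order of the barrier in electronic energy above the separated molecules at ωB97M-V/def2-TZVP//B3LYP-D3(BJ)/def2-SVP in the gas phase: the exo meta path, 21.4 kcal/mol, and the exo para path, 22.3 kcal/mol, about the same; the endo meta path, 23.7 kcal/mol; the endo para path, 25.1 kcal/mol.

Turning to the two exo paths, the barrier in electronic energy above the separated molecules at ωB97M-V/def2-TZVP//B3LYP-D3(BJ)/def2-SVP in the gas phase of the exo meta path and that of the exo para path lie 0.9 kcal/mol apart, which counts as about the same. The exo meta path and the exo para path lie too close to name a winner. For the endo meta path, the barrier in electronic energy above the separated molecules at ωB97M-V/def2-TZVP//B3LYP-D3(BJ)/def2-SVP in the gas phase of the exo meta path lies 2.3 kcal/mol below that of the endo meta path. For the endo para path, the barrier in electronic energy above the separated molecules at ωB97M-V/def2-TZVP//B3LYP-D3(BJ)/def2-SVP in the gas phase of the exo meta path lies 3.7 kcal/mol below that of the endo para path. The series as a whole shows a range of 3.7 kcal/mol between the lowest and the highest value of the barrier in electronic energy above the separated molecules at ωB97M-V/def2-TZVP//B3LYP-D3(BJ)/def2-SVP in the gas phase in the series.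

Beside these stand the barriers from the geometry calculation. The exo meta path has a barrier of 16.5 kcal/mol in electronic energy above the separated molecules at B3LYP-D3(BJ)/def2-SVP in the gas phase on the exo meta path. The exo para path has a barrier of 16.7 kcal/mol in electronic energy above the separated molecules at B3LYP-D3(BJ)/def2-SVP in the gas phase on the exo para path. The endo meta path has a barrier of 17.6 kcal/mol in electronic energy above the separated molecules at B3LYP-D3(BJ)/def2-SVP in the gas phase on the endo meta path. The endo para path has a barrier of 19.6 kcal/mol in electronic energy above the separated molecules at B3LYP-D3(BJ)/def2-SVP in the gas phase on the endo para path.

Now the products. For the four paths, in rising order of the reaction energy in electronic energy between the separate, relaxed molecules of the two sides at ωB97M-V/def2-TZVP//B3LYP-D3(BJ)/def2-SVP in the gas phase: the exo para path, -18.8 kcal/mol, and the exo meta path, -18.5 kcal/mol, about the same; the endo meta path, -16.7 kcal/mol, and the endo para path, -16.4 kcal/mol, about the same. Does the reaction energy go along with the barrier here?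

Among the four paths, in every pair that differs in both, the lower barrier in electronic energy above the separated molecules at ωB97M-V/def2-TZVP//B3LYP-D3(BJ)/def2-SVP in the gas phase goes with the lower reaction energy between the separate, relaxed molecules of the two sides; in one further pair the barrier differs though the reaction energy does not.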